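`[CoH:5]<-1(<-[CH2:2]=[CH:1]1[C@@]1(S[C@H](C=C1)n1cc(c([nH]c1=O)=O)C)CO)(<-[C-]#[O+])(<-[C-]#[O+])<-[C-:3]#[O+]`

A: The organic partner is a vinyl group on a ring carbon of a sulfur ring. That carbon also bears a hydroxymethyl arm, and the other carbon bonded to sulfur carries a thymine base. C1 and C2 of the vinyl group sit side-on on Co5, which also holds H5. Here is the step: `[CoH:5]<-1(<-[CH2:2]=[CH:1]1[C@@]1(S[C@H](C=C1)n1cc(c([nH]c1=O)=O)C)CO)(<-[C-]#[O+])(<-[C-]#[O+])<-[C-:3]#[O+]>>[Co:5](<-[C-:3]#[O+])(<-[C-]#[O+])([C@H:1]([CH3:2])[C@]1(C=C[C@@H](S1)n1cc(C)c(=O)[nH]c1=O)CO)<-[C-]#[O+]`

B: What happens here is a hydride shift from cobalt to the end carbon of a bound alkene.

A: What else sits on the metal?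

B: Besides H5 and the vinyl group, at the start Co5 holds three carbon monoxide ligands. At the start C3 stands opposite H5 on Co5, and at the end it stands beside H5. The alkene starts turned across the bond from Co5 to H5 and must line up on the way.

A: Which bonds take part?

B: C2-H5 forms, and Co5-H5 and Co5-C2 pass into an agostic contact. At the end H5 and C2 are held by Co5 in an agostic contact, which the drawing omits.

A: Give me the setting.

B: The coordinates and energies were computed with the neural network potential OrbMol v2; OrbMol v2 aims to copy ωB97M-V/def2-TZVPD, and a small network trained at this level on like steps corrected both geometries and energies. The complex was taken as a singlet at all three points. One arrangement of the ligands was computed. No other reactive group of the molecule was tried.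

A: And the forecast?

B: The forecaster was given the structures, the type of step, the method and a remark on the start, but no number. The forecaster reasoned that turning the alkene came first, and it judged the resistance from back-donation moderate, as the strongly accepting carbonyls already drew density from the metal. It expected the hydrogen to move to the unsubstituted terminus C2 while C1 tightened onto Co5, and it reasoned that hydrogen migration on a late metal was easy, as the spherical hydrogen orbital bonds in many directions at once. It judged, however, that this route put the metal right beside the crowded quaternary centre, and that crowding against the carbonyls added to the cost. It reasoned also that losing the alkene's hold added further, on a metal left electron-poor and in need of an agostic contact. It expected the top of the barrier to come fairly early to central and compact in shape, with Co5-H5 stretched only a little and C2-H5 still long.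

A: What did the calculation find?

B: The measure is gas-phase electronic energy, from the first minimum. The step needs a climb of 7.4 kcal/mol to the saddle point. The barrier comes from a single starting conformer. For the barrier the forecast stood at 11.0 kcal/mol, 3.6 kcal/mol too high. End minus start comes to -0.6 kcal/mol, and the two count as level. Zero-point energy is not part of the electronic energies, while a hydrogen moves in this step.

A: What do the atoms around the moving hydrogen do?

B: At the top of the barrier Co5-C2 comes to 2.12 Å; it is 2.06 Å in the starting form and 2.21 Å in the final form. At the top of the barrier C1-C2 measures 1.40 Å; it is 1.39 Å in the starting form and 1.50 Å in the final form. At the top of the barrier Co5-C1 is 2.08 Å, in the final form 1.97 Å. Co5-C3 comes to 1.79 Å at the top of the barrier, against 1.83 Å in the starting form and 1.78 Å in the final form. The angle Co5-H5-C2 measures 84° at the top of the barrier. At the top of the barrier the angle C1-Co5-H5 comes to 88°.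

A: And the two lengths the forecaster named?

B: At the top of the barrier Co5-H5 is 1.49 Å; it is 1.47 Å in the starting form and 1.75 Å in the final form. For Co5-H5 at the transition state the forecast was 1.52 Å, 0.03 Å too long. C2-H5 runs from 1.66 Å at the top of the barrier to 1.16 Å in the final form. On C2-H5 in the transition structure the forecaster named 1.68 Å, which is 0.02 Å too long. The calculation did not choose which carbon ends on cobalt; the drawing set it.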